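Look at the drawn structures with me: `c12CCCc1nc(NC(c1ccc(cc1)-[c:9]1[n:5][n:8][c:3]([n:4][n:6]1)C)=O)nc2N.C1C[C@H]2C[C@@H]1[CH:11]=[CH:10]2>>c1cc(ccc1C(=O)Nc1nc2c(CCC2)c(N)n1)[C@:9]12[N:6]=[N:4][C@:3]([N:8]=[N:5]2)(C)[C@@H:11]2[C@H:10]1[C@H]1CC[C@@H]2C1`. On the left you have the substrate, whose six-membered ring holds four nitrogens and two carbons. C3 carries a methyl group. C9 carries a benzene ring, and that ring bears an amide at its para position. The other partner, the norbornene, has one carbon-carbon double bond, C10-C11. What changes on the right? Two bonds form, C9-C10 and C3-C11. C10-C11 becomes single, and N8-N5 and N6-N4 are drawn as double bonds. This is a cycloaddition of an alkene to a tetrazine, as far as the bicycle that still holds nitrogen.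

Now reason from the drawing. The forecaster saw the drawings, the changing bonds, the method and what was asked, and no number. How easy should this addition be? The forecaster pictured an electron-rich double bond adding to an electron-poor ring. It reasoned that the low-lying acceptor orbital of the ring would make the addition easy. The transition state should come early, with both new bonds long.

What about the two ends of the alkene? The forecaster argued that the aryl group would have to give up part of its conjugation as C9 pyramidalises. The small methyl group should let C3 pyramidalise more readily. The forecaster expected C3-C11 to be slightly shorter than C9-C10 at the saddle. A nearly symmetric alkene should keep that gap small.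

And the barrier? The forecaster reasoned that the two partners would begin bound to each other. It argued that the contact between them would be partly paid back on the climb. It expected this to make the barrier bigger than one counted from separated partners. The forecaster judged that the methyl group would raise the barrier slightly and that the aryl group would do little to it.

Now to the calculation. A neural network potential named OrbMol v2 supplied the energies and coordinates. The potential approximates ωB97M-V with def2-TZVPD. Energies and geometries both include a correction from a small network trained on related steps at the potential's target DFT level. The zero is the complex of the two partners, with gas-phase electronic energy.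

How high is the climb? The computation finds a barrier of 15.2 kcal/mol. The blind forecast of 15.0 kcal/mol for the barrier lay 0.2 kcal/mol too low. For the step as a whole, you get a -22.0 kcal/mol reaction energy, from the first minimum to the last. The start is one located arrangement of the partners, in one conformer, which need not be the lowest.

What does the transition state look like? GFN2-xTB yielded both the charges and the Wiberg bond orders. The two new bonds show a C9-C10 bond order of 0.27 in the transition structure and a C3-C11 bond order of 0.30. The alkene bond of the norbornene shows a C10-C11 bond order of 1.52. Around C9, the ring has an N5-C9 bond order of 1.25 and a C9-N6 bond order of 1.21. Around C3, you read a C3-N8 bond order of 1.25 and a C3-N4 bond order of 1.22. The two nitrogen pairs show an N8-N5 bond order of 1.51 and an N6-N4 bond order of 1.56.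

What about distances? The product holds the two new bonds, with C9-C10 at 1.56 Å in the path's last minimum and C3-C11 at 1.55 Å at the product end of the path. Now compare the saddle point, where the optimised structure has C9-C10 at 2.19 Å at the saddle. The guess of 2.28 Å for C9-C10 proved 0.09 Å too long. The partner bond comes next, and here you find C3-C11 at 2.15 Å in the transition state. The guess of 2.21 Å for C3-C11 lay 0.06 Å too long.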